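`Cl[C:8]1=[CH:2]C[CH:4]=[CH:1]1.O=[N+]([O-])[CH:7]=[CH2:3]`

I begin with the ring of six reacting atoms. From the chlorinated five-membered ring come C2, C8, C1 and C4; from the nitro alkene come C7 and C3. The two molecules are `Cl[C:8]1=[CH:2]C[CH:4]=[CH:1]1` and `O=[N+]([O-])[CH:7]=[CH2:3]`. The chlorine stands on C8. The nitro group stands on C7, and C3 is the methylene end.

Now the fork. The diene has two ends, C2 and C4, and C2 is the one next to the carbon that bears chlorine. The alkene can dock in two ways. On the meta paths C2-C7 forms and C4-C3 forms. On the para paths C2-C3 forms and C4-C7 forms. Each of these comes in an exo and an endo shape. That gives four paths: exo meta, exo para, endo meta, endo para. Written out for exo meta, the reaction is `Cl[C:8]1=[CH:2]C[CH:4]=[CH:1]1.O=[N+]([O-])[CH:7]=[CH2:3]>>O=[N+]([O-])[C@H:7]1[C@H:2]2C[C@H:4]([CH:1]=[C:8]2Cl)[CH2:3]1`. In every path C8-C1 rises to a double bond, while C2-C8 drops to a single bond, C1-C4 drops to a single bond, and the alkene bond between C3 and C7 drops to a single bond.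

My questions are these. How far have the new bonds come at each saddle point? How evenly do the two of them move? How high is each barrier from the common zero?

A word on the measure: the bond orders are of Wiberg's kind, in the IAO basis, at B3LYP-D3(BJ)/def2-SVP.

I take exo meta. There C2-C7 stands at 31% of its change in bond order at the transition state of the exo meta path, and C4-C3 stands at 44% of its change in bond order.

Next exo para. Here C2-C3 stands at 47% of its change in bond order at the transition state of the exo para path, and C4-C7 stands at 25% of its change in bond order.

Then endo meta, where C2-C7 stands at 28% of its change in bond order at the transition state of the endo meta path, and C4-C3 stands at 44% of its change in bond order.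

Then endo para, where C2-C3 stands at 46% of its change in bond order at the transition state of the endo para path, and C4-C7 stands at 24% of its change in bond order.

Where on the way do these saddle points lie? In the calculation the transition state is early in all four paths.

Now I need energies, and a convention comes with them: unless something else is named, an energy here is an electronic energy at ωB97M-V/def2-TZVP on geometries from B3LYP-D3(BJ)/def2-SVP in the gas phase, and a barrier is counted from the separated molecules.

The exo meta path has a barrier of 12.3 kcal/mol in electronic energy above the separated molecules at ωB97M-V/def2-TZVP//B3LYP-D3(BJ)/def2-SVP in the gas phase on the exo meta path. The exo para path has a barrier of 11.1 kcal/mol in electronic energy above the separated molecules at ωB97M-V/def2-TZVP//B3LYP-D3(BJ)/def2-SVP in the gas phase on the exo para path. The endo meta path shows a barrier of 11.7 kcal/mol in electronic energy above the separated molecules at ωB97M-V/def2-TZVP//B3LYP-D3(BJ)/def2-SVP in the gas phase on the endo meta path. The endo para path comes to a barrier of 10.0 kcal/mol in electronic energy above the separated molecules at ωB97M-V/def2-TZVP//B3LYP-D3(BJ)/def2-SVP in the gas phase on the endo para path. The four values span a range of 2.3 kcal/mol between the lowest and the highest value of the barrier in electronic energy above the separated molecules at ωB97M-V/def2-TZVP//B3LYP-D3(BJ)/def2-SVP in the gas phase in the series.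

What lies on the far side? For exo meta I note a reaction energy of -34.3 kcal/mol in electronic energy between the separate, relaxed molecules of the two sides at ωB97M-V/def2-TZVP//B3LYP-D3(BJ)/def2-SVP in the gas phase on the exo meta path. For endo para I note a reaction energy of -34.4 kcal/mol in electronic energy between the separate, relaxed molecules of the two sides at ωB97M-V/def2-TZVP//B3LYP-D3(BJ)/def2-SVP in the gas phase on the endo para path.

What sets the saddle points apart? I ask about the two para paths. The computed bond orders say that at the transition state of the exo para path, C2-C3 is further along than C4-C7. Likewise at the transition state of the endo para path, C2-C3 is further along than C4-C7. How evenly do the bonds move across all four? The paths line up in rising order of the synchronicity at the transition state: the endo para path, 0.70, and the exo para path, 0.70, about the same; the endo meta path, 0.79, and the exo meta path, 0.82, about the same.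

Now the orientation within the endo pair: going from the endo meta path to the endo para path lowers the barrier in electronic energy above the separated molecules at ωB97M-V/def2-TZVP//B3LYP-D3(BJ)/def2-SVP in the gas phase by 1.7 kcal/mol, from 11.7 kcal/mol to 10.0 kcal/mol.

Now the verdict. By the computed barriers, the endo para path is favoured over the exo para path, of the paths computed. As for the gap between these two, going from the endo para path to the exo para path raises the barrier in electronic energy above the separated molecules at ωB97M-V/def2-TZVP//B3LYP-D3(BJ)/def2-SVP in the gas phase by 1.1 kcal/mol, from 10.0 kcal/mol to 11.1 kcal/mol.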